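In `C[C@@H:4]1[O:2][C:6](=O)[CH2:3][CH:1]=[C:9]1Br` a methyl group sits on C4 and a bromine on C9, the carbon beside it. C4 also carries the ring oxygen O2, which belongs to the ester group, and the carbonyl carbon of that group, C6, is joined to the methylene C3. C3 connects to C1, and C1 is double-bonded to C9. The whole step as drawn is `C[C@@H:4]1[O:2][C:6](=O)[CH2:3][CH:1]=[C:9]1Br>>C/[CH:4]=[C:9](\Br)[CH:1]=[CH2:3].O=[C:6]=[O:2]`.

As drawn, from left to right, this step is a retro-hetero-Diels-Alder loss of carbon dioxide from a 3,6-dihydro-2-pyranone to a diene.

On paper, C3-C6 breaks and C4-O2 breaks. C1-C9 drops to a single bond, while C3-C1, C9-C4 and O2-C6 each rise to a double bond.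

The forecaster reasoned that C3-C6 and C4-O2 would break at the same time, with six electrons moving round the ring and no charge separation building up. That should keep the barrier below a stepwise cleavage, but the stretching of both bonds should still have to be paid for before the new pi bonds compensate. The forecaster judged that the methyl group would ease the carbon-oxygen cleavage and that the bromine would roughly cancel this. It reasoned that the two strong carbon-oxygen double bonds of the departing molecule and the conjugated diene should make the reaction exothermic.

Now to put energies on the step: barriers are counted from the reactant at its lowest located minimum; unless something else is named they are given in electronic energy, in the gas phase, at ωB97M-V/def2-TZVP//B3LYP-D3(BJ)/def2-SVP. The calculation gives the step a 43.6 kcal/mol barrier in electronic energy above the reactant at its lowest located minimum at ωB97M-V/def2-TZVP//B3LYP-D3(BJ)/def2-SVP in the gas phase. The blind forecast of 37.0 kcal/mol for the barrier in electronic energy above the reactant at its lowest located minimum at ωB97M-V/def2-TZVP//B3LYP-D3(BJ)/def2-SVP in the gas phase came out 6.6 kcal/mol too low.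

A barrier has a second possible starting point: the minimum that the path itself reaches at its reactant end. Taken from there, the climb comes out as a 43.6 kcal/mol barrier in electronic energy above the minimum at the reactant end of the path at ωB97M-V/def2-TZVP//B3LYP-D3(BJ)/def2-SVP in the gas phase.

What happens if the structures stay put and only the method changes? Keeping the structures of the saddle point and of the minima on both sides as B3LYP-D3(BJ)/def2-SVP gave them, the barrier in electronic energy above the reactant at its lowest located minimum in the gas phase is 37.8 kcal/mol at B3LYP-D3(BJ)/def2-SVP, 37.2 kcal/mol at B3LYP-D3(BJ)/6-31G(d), 47.1 kcal/mol at M06-2X/6-31G(d), 42.5 kcal/mol at ωB97X-D/def2-TZVP and 43.6 kcal/mol at ωB97M-V/def2-TZVP. Each of these can be set against the method that produced the structures. Going from B3LYP-D3(BJ)/def2-SVP to B3LYP-D3(BJ)/6-31G(d)//B3LYP-D3(BJ)/def2-SVP, in electronic energy in the gas phase, moves the barrier, counted from the reactant at its lowest located minimum, by 0.6 kcal/mol, which counts as about the same. Next, going from B3LYP-D3(BJ)/def2-SVP to M06-2X/6-31G(d)//B3LYP-D3(BJ)/def2-SVP, in electronic energy in the gas phase, raises the barrier, counted from the reactant at its lowest located minimum, by 9.3 kcal/mol. And going from B3LYP-D3(BJ)/def2-SVP to ωB97X-D/def2-TZVP//B3LYP-D3(BJ)/def2-SVP, in electronic energy in the gas phase, raises the barrier, counted from the reactant at its lowest located minimum, by 4.7 kcal/mol.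

The last question is where the step leads. For the two ends of the path, the calculation has a reaction energy in electronic energy between the minima at the two ends of the path at ωB97M-V/def2-TZVP//B3LYP-D3(BJ)/def2-SVP in the gas phase that comes to 0.8 kcal/mol. Beside it stands a reaction energy in electronic energy between the minima at the two ends of the path at B3LYP-D3(BJ)/def2-SVP in the gas phase that comes to -0.4 kcal/mol. The diene and carbon dioxide can also be pulled apart and relaxed on their own. That treatment leads to a reaction energy in electronic energy between the separate, relaxed molecules of the two sides at ωB97M-V/def2-TZVP//B3LYP-D3(BJ)/def2-SVP in the gas phase that comes to 1.8 kcal/mol. The blind forecast of -9.0 kcal/mol for the reaction energy in electronic energy between the separate, relaxed molecules of the two sides at ωB97M-V/def2-TZVP//B3LYP-D3(BJ)/def2-SVP in the gas phase came out 10.8 kcal/mol too low.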